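`CCC[c:8]1[n:10][n:6][cH:5][n:2][n:9]1.C[C:1]#[CH:7]>>CCC[C@:8]12[N:10]=[N:6][C@H:5]([N:2]=[N:9]1)[CH:7]=[C:1]2C`

`CCC[c:8]1[n:10][n:6][cH:5][n:2][n:9]1.[CH:1]#[CH:7]>>CCC[C@:8]12[N:10]=[N:6][C@H:5]([N:2]=[N:9]1)[CH:7]=[CH:1]2`

As drawn, from left to right, either reaction is a Diels-Alder reaction of an azine with an alkyne.

The two structures differ at one position: C1 of the alkyne carries a methyl group in the methyl member and a hydrogen atom in the hydrogen member. The alkyne of the methyl member is propyne, with C7 as its terminal carbon; that of the hydrogen member is ethyne. Both members share the same azine, a six-membered ring of four nitrogen atoms and two carbon atoms, running C8, N10, N6, C5, N2, N9, with a propyl group on C8 and a hydrogen atom on C5. In both reactions, two new carbon-carbon bonds form, C8-C1 and C5-C7, and the alkyne spans the ring between its two carbon atoms; no bond breaks as drawn. C1-C7 changes from a triple bond to a double bond. C8-N9, C8-N10, N2-C5 and N6-C5 drop to single bonds, while N9-N2 and N10-N6 rise to double bonds. The changed group stands directly on a reacting atom, C1, which takes the new bond to C8. Each product is a bicycle whose bridgeheads, C8 and C5, are linked by three two-atom bridges: N10-N6, N9-N2 and C7-C1.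

Either member's barrier starts from the separated molecules; the barriers are given at B3LYP-D3(BJ)/def2-SVP, in the gas phase, all of them; the geometries come from B3LYP-D3(BJ)/def2-SVP for both kinds of energy, the harmonic frequencies from the same level; two barriers that lie 1.0 kcal/mol or less apart count as too close to call; 298.15 K and 1 atm, ideal gas, are the conditions of the free energies; at the saddle point the two molecules move as one: of two molecules' translation and rotation only one molecule's is left, and the free energy counts that loss where the electronic energy does not.

In electronic energy the barrier is 14.8 kcal/mol for the methyl member and 13.8 kcal/mol for the hydrogen member; the gap, 1.0 kcal/mol, is too close to call.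

For the methyl member the barrier in free energy is 28.8 kcal/mol, for the hydrogen member it is 26.4 kcal/mol; the hydrogen member's is the lower by 2.4 kcal/mol.

Between electronic energy and free energy the two barriers move by +14.0 kcal/mol (the methyl member) and +12.6 kcal/mol (the hydrogen member); taken as the hydrogen member's barrier less the methyl member's, the gap is -1.0 kcal/mol in electronic energy and -2.4 kcal/mol in free energy, a move of 1.4 kcal/mol.

Taking the counted pairs of the class together, 100 pairs of 84 reactions, barriers move by 13.5 kcal/mol in the median, gaps by 1.2 kcal/mol, each taken without its sign; in eight of ten pairs the gap moves by 1.8 kcal/mol at most; taken over the 46 pairs whose gap is called in electronic energy: the same order in free energy in 28, the other order in 1, too close to call in 17; the class's count takes in this pair too.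

Where a further pair of the class comes in, carry the gap over from electronic energy to free energy unchanged and allow 1.8 kcal/mol, which covers eight cases of ten; the barriers themselves move at least twice as far: 13.5 kcal/mol in the median against 1.2 kcal/mol; these numbers are on the change of the kind of energy alone, not on how true the harmonic treatment is.

Worked on this pair: a move of 1.4 kcal/mol, within the allowance of 1.8 kcal/mol; the order of the two is too close to call in electronic energy and called in free energy, with the hydrogen member the lower.

How often such an estimate holds was counted on some computed cases of the class; for further cases it may hold less often.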